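Two bonds have to be made in `[CH:7]#[N+:1][S-:6].CC[C:4](C(C)(C)C)=[O:9]>>CC[C@:4]1(C(C)(C)C)[S:6][N:1]=[CH:7][O:9]1`: C7-O9 and S6-C4. As drawn, from left to right, this step is a 1,3-dipolar cycloaddition of a nitrile sulfide to a carbonyl group.

Each side of the arrow deserves a careful reading. In the nitrile sulfide `[CH:7]#[N+:1][S-:6]`, C7 bears the one hydrogen of the molecule and is joined by a triple bond to N1. N1 carries the positive formal charge and is bonded to S6, which carries the negative formal charge. The two ends of this chain, C7 and S6, are the atoms that take up new partners. In the ketone `CC[C:4](C(C)(C)C)=[O:9]`, C4 is the carbonyl carbon: it bears an ethyl group and a tert-butyl group and is joined by a double bond to O9. The ethyl and tert-butyl groups take part in none of the drawn bond changes.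

The product `CC[C@:4]1(C(C)(C)C)[S:6][N:1]=[CH:7][O:9]1` contains a five-membered ring. Going round that ring one meets C4, S6, N1, C7 and O9, and O9 closes back onto C4. In this drawing C7-N1 is a double bond, and O9-C4 drops to a single bond. The drawn product carries no formal charges. The drawing leaves open the height of the barrier and its place on the path.

What follows is electronic energy at B3LYP-D3(BJ)/def2-SVP in the gas phase wherever nothing else is named, with each barrier counted from the complex of the two partners. By bond order is meant the Wiberg bond order in the IAO basis.

The atoms to watch are C7 and O9 on one side, S6 and C4 on the other. At 1% of the stretch of the path in which the bonds change the electronic energy at B3LYP-D3(BJ)/def2-SVP in the gas phase is 5.3 kcal/mol above the complex of the two partners, with C7-O9 at 2.39 Å (bond order 0.05), S6-C4 at 3.00 Å (0.07).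

Where does the transition state lie? The transition state comes at 37% of the stretch of the path in which the bonds change.

How high does the energy stand there? The climb comes out as a 12.6 kcal/mol barrier in electronic energy above the complex of the two partners at B3LYP-D3(BJ)/def2-SVP in the gas phase. Beside it stands a 14.5 kcal/mol barrier in electronic energy above the complex of the two partners at ωB97M-V/def2-TZVP//B3LYP-D3(BJ)/def2-SVP in the gas phase.

What share of the change in bond order have C7-O9 and S6-C4 made at that saddle point? The two forming bonds have made 32% of their change in bond order at the transition state, on average: by that measure (under 40% early, over 60% late) it is early; where it lies on the way, in per cent of the stretch, is another measure. Along the path the bonds change in one stage.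

The same four atoms, C7, O9, S6 and C4, are the ones to read again toward the close of the stretch. At 97% of the stretch of the path in which the bonds change the electronic energy at B3LYP-D3(BJ)/def2-SVP in the gas phase is 17.8 kcal/mol below the complex of the two partners, with C7-O9 at 1.36 Å (bond order 1.04), S6-C4 at 2.13 Å (0.82).

The point at 97% of that stretch is not the path's end: its energy stands 6.7 kcal/mol above the minimum at the product end of the path. The calculation gives a reaction energy of -24.5 kcal/mol in electronic energy between the minima at the two ends of the path at B3LYP-D3(BJ)/def2-SVP in the gas phase. On the same geometries the more reliable ωB97M-V/def2-TZVP gives this step a reaction energy of -32.1 kcal/mol.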